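Frontier orbitals open the reading of `C[N-:1][N+:3]#[C:7]C(F)(F)F.CC[C:9]#[C:4]C>>CC[c:9]1[n:1](C)[n:3][c:7](C(F)(F)F)[c:4]1C`, in which partner A is `C[N-:1][N+:3]#[C:7]C(F)(F)F`, which bears N1, N3 and C7, and partner B is `C[C:4]#[C:9]CC`, which bears C4 and C9. Partner A has the HOMO of partner A at -7.0 eV at B3LYP-D3(BJ)/def2-SVP and the LUMO of partner A at -1.5 eV at B3LYP-D3(BJ)/def2-SVP. Partner B has the HOMO of partner B at -6.7 eV at B3LYP-D3(BJ)/def2-SVP and the LUMO of partner B at 1.2 eV at B3LYP-D3(BJ)/def2-SVP. Which pairing of orbitals lies closer? The gap from the HOMO of partner A to the LUMO of partner B at B3LYP-D3(BJ)/def2-SVP, 8.3 eV, is larger than the gap from the HOMO of partner B to the LUMO of partner A at B3LYP-D3(BJ)/def2-SVP, 5.3 eV.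

As drawn, from left to right, this step is a 1,3-dipolar cycloaddition of a nitrile imine to an alkyne. In partner A, a methyl group sits on N1, which carries the formal negative charge; N3 carries the formal positive charge and is triple-bonded to C7, which bears the trifluoromethyl group. In partner B, C4 bears a methyl group, C9 bears an ethyl group, and C4-C9 is the triple bond. Two bonds form, C7-C4 and N1-C9. The drawn product holds a ring of five atoms, with two nitrogens and three carbons. How long are the new bonds at the saddle point, and what happens to the bonds already in place?

The optimised structure has 2.34 Å for C7-C4 and 2.49 Å for N1-C9 at the transition state. Beside these stand C7-C4 at 1.42 Å at the product end of the path and N1-C9 at 1.37 Å. The motion across the saddle point is a single imaginary frequency of 314i cm-1. In that motion, C7-C4 makes up 68% of the stretching of the two forming bonds in the imaginary mode, and N1-C9 makes up 32% of the stretching of the two forming bonds in the imaginary mode.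

How far has each new bond come? Here, charges are IAO charges and bond orders are Wiberg bond orders in the IAO basis, at B3LYP-D3(BJ)/def2-SVP. C7-C4 has covered 17% of the way to its product bond order at the transition state, and N1-C9 has covered 13% of the way to its product bond order. The bond order of N1-C9 at the transition state, 0.16, is smaller than that of C7-C4, 0.22. At the transition state, C7-C4 and N1-C9 are about equally far along, with a synchronicity of 0.89 at the transition state. The bonds already present have computed orders of their own: N3-N1 with a bond order of 1.54 at the transition state, C7-N3 with a bond order of 2.00 and C4-C9 with a bond order of 2.57.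

Does charge shift on the reacting atoms? Atom C7 has -0.13 e on C7 at the reactant end of the path and -0.08 e on C7 at the transition state. Atom N1 has -0.20 e on N1 at the reactant end of the path and -0.18 e on N1 at the transition state.

Where does the saddle point lie between the two ends? The saddle point is early, and along the path the bonds change in one stage.

How high is the climb, and where does the step end? For these energies, unless something else is named, an energy here is an electronic energy at ωB97M-V/def2-TZVP on geometries from B3LYP-D3(BJ)/def2-SVP in the gas phase, and a barrier is counted from the complex of the two partners. The calculation gives a 14.2 kcal/mol barrier in electronic energy above the complex of the two partners at ωB97M-V/def2-TZVP//B3LYP-D3(BJ)/def2-SVP in the gas phase. The path closes with a reaction energy in electronic energy between the minima at the two ends of the path at ωB97M-V/def2-TZVP//B3LYP-D3(BJ)/def2-SVP in the gas phase that comes to -111.8 kcal/mol.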